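Let us put the step on the board: `Clc1c(CNC(=O)[C@H]2N(C(/C(=C/[N:1]3CCN(C)C[CH2:8]3)C2)=O)c2sccc2)ccc(c1)Cl.O=C1c2c(cccc2)C(N1[O:2])=O>>c1(Cl)cc(c(CNC(=O)[C@H]2N(C(=O)/C(C2)=C/[N:1]2[CH:8]CN(C)CC2)c2cccs2)cc1)Cl.c1cc2c(cc1)C(N([OH:2])C2=O)=O`. The forecaster saw the drawings, the changing bonds, the method and the questions, but no number.

The forecaster reasoned that the oxygen-centred radical would pluck H8 from the ring methylene C8 next to N1 of the piperazine. It reasoned that the resulting carbon radical should lean on the lone pair of N1. The forecaster argued that this lone pair would be less available than in a simple tertiary amine, because it should also be spread through the vinyl unit into the lactam carbonyl. The C8-H8 bond should therefore be weakened less than usual. The forecaster judged that it would remain weaker than an ordinary alkane bond and probably a little stronger than the oxygen-hydrogen bond that forms. That would make the step close to thermoneutral and perhaps slightly uphill.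

The forecaster thought the oxyl strongly electrophilic because of its two imide carbonyl groups. Charge flowing from the amine fragment towards the oxygen should then ease the transition state. The forecaster reasoned that N1 would stabilise the partial positive charge at C8 less well than a free amine. The breaking bond at C8 should overlap with the pi-type orbital of the nitrogen, at some cost to the conjugation. The forecaster weighed these points and expected a barrier of middling height.

For the geometry, it expected a near-symmetric transition state, since the step should be nearly thermoneutral. It reasoned that an oxygen-hydrogen bond would be intrinsically shorter than a carbon-hydrogen bond, so the transferring hydrogen should stand nearer O2 than C8, with both bonds stretched.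

Now we turn to the calculation. In kind, the step is a hydrogen atom transfer to the phthalimide N-oxyl radical. Behind both energies and geometries stands OrbMol v2, which is a neural network potential. The potential approximates ωB97M-V/def2-TZVPD. Electronic energies were corrected by a small network trained on similar steps at the potential's target DFT level. Gas-phase electronic energy is meant, measured from the complex of both partners.

For this step we have a barrier of 17.2 kcal/mol. The blind guess of 10.5 kcal/mol for the barrier ended up 6.7 kcal/mol too low. Beside that barrier we place a 0.6 kcal/mol reaction energy from the first minimum to the last, where the products stay together as one complex. The barrier counts from one conformer and arrangement of the partners, and a lower one may exist.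

Let us read the bonds one at a time. Beside the reacting carbon we have C8-N1 of length 1.45 Å at the path's reactant end, C8-N1 at 1.40 Å in the transition state and C8-N1 at 1.37 Å at the path's end. For the bond that breaks we have C8-H8 of length 1.09 Å in the path's first minimum and C8-H8 at 1.26 Å at the transition state. The forecast of 1.30 Å for C8-H8 turned out 0.04 Å too long. For the bond that forms we have H8-O2 at 1.02 Å at the product end of the path and H8-O2 at 1.31 Å at the transition state. The guess of 1.23 Å for H8-O2 ended up 0.08 Å too short. Zero-point energy is missing from the electronic energies, while a hydrogen moves in this step. A hydrogen bond that is not drawn joins the former H8 to a nitrogen (two bonds from C8) at the end.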